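Let us put the step on the board and take our time with it: `CC(=O)N[c:5]1o[cH:3][cH:4][cH:2]1.COC(=O)OC[CH:6]=[O:8]>>COC(=O)OC[C@@H:6]1[C@@H:3]2O[C@@:5](NC(C)=O)([CH:2]=[CH:4]2)[O:8]1`. The forecaster pictured the furan ring as the four-carbon unit and the aldehyde carbonyl as the two-atom unit. The step drawn here, read from left to right, is a hetero-Diels-Alder reaction of a diene with a heterodienophile. Partner A is `CC(=O)N[c:5]1[cH:2][cH:4][cH:3]o1`, which bears C2, C3, C4 and C5, and partner B is `COC(=O)OC[CH:6]=[O:8]`, which bears C6 and O8.

Let us read the drawing carefully before we ask anything of it. C5 carries the acetamido group and the ring oxygen, and C3 is the other carbon beside that oxygen. C6 is the aldehyde carbon, joined to a methylene group that leads on to the carbonate. Two bonds form, C3-C6 and C5-O8. C4-C2 rises to a double bond, while C3-C4 and C2-C5 drop to single bonds, and C6-O8 drops to a single bond. In the product the furan oxygen bridges C3 and C5.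

Now let us follow the forecaster for a while. The forecaster reasoned that the acetamido group on C5 would push electron density through the ring. C3 should then be the nucleophilic end of the four-carbon unit, and C6 should be the electrophilic end of the carbonyl, with the carbonate oxygen next door adding to that. The forecaster expected C3-C6 to be advanced at the saddle point, and it expected C5-O8 to trail behind. O8 would close onto C5 only once positive charge had gathered there. The forecaster thought that the furan oxygen and the amide nitrogen would stabilize that charge, which would keep the barrier in check. The forecaster assumed that disrupting the furan ring would cost energy, and that an aldehyde would be a reluctant partner. The forecaster judged that the transition state would be central once both bonds were averaged.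

So we turn to the optimised structures, and we begin with the far end of the path for reference. The product has C3-C6 measuring 1.57 Å at the product end of the path and C5-O8 measuring 1.48 Å. The saddle point is the exo one, and its reacting atoms form a ring of six atoms. What distances does it have? The carbon-carbon contact comes out as C3-C6 measuring 1.75 Å at the transition state. The forecast of 1.98 Å for C3-C6 proved 0.23 Å too long. Across the ring, the carbon-oxygen contact stands at C5-O8 measuring 2.24 Å. The forecast of 2.45 Å for C5-O8 proved 0.21 Å too long.

How far has each bond travelled by then? We need one convention for that: the bond orders are of Wiberg's kind, in the IAO basis and the charges are IAO charges, at B3LYP-D3(BJ)/def2-SVP. The two new bonds stand at C3-C6 with a bond order of 0.70 at the transition state and C5-O8 with a bond order of 0.21. Around the old ring we write down C4-C2 with a bond order of 1.67, C3-C4 with a bond order of 1.14 and C2-C5 with a bond order of 1.17. For the carbonyl we note C6-O8 with a bond order of 1.30.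

What about the electrons passing between the molecules? Partner A has given up 0.43 e of charge at the transition state, and partner B has taken up 0.43 e of charge at the transition state. At the oxygen end of the carbonyl the calculation runs from -0.37 e on O8 at the reactant end of the path to -0.60 e on O8 at the transition state. At its carbon end it runs from 0.26 e on C6 at the reactant end of the path to 0.12 e on C6 at the transition state.

Now we can place the saddle point along the way. C3-C6 has covered 75% of the way to its product bond order, and C5-O8 has covered 25% of the way to its product bond order. On average the two forming bonds stand at 50% of their change in bond order, with a synchronicity of 0.50 at the transition state. The blind forecast that the transition state would be central holds: the transition state is central. The path runs in two stages through a single transition state, with no minimum between them. As for the sequence, along the path C3-C6 changes before C5-O8.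

We can add the frontier levels to the board as well. Partner A has the HOMO of partner A at -5.7 eV at B3LYP-D3(BJ)/def2-SVP and the LUMO of partner A at -0.3 eV at B3LYP-D3(BJ)/def2-SVP. Partner B has the HOMO of partner B at -7.6 eV at B3LYP-D3(BJ)/def2-SVP and the LUMO of partner B at -1.2 eV at B3LYP-D3(BJ)/def2-SVP. Between the two molecules, the gap from the HOMO of partner A to the LUMO of partner B at B3LYP-D3(BJ)/def2-SVP, 4.5 eV, is smaller than the gap from the HOMO of partner B to the LUMO of partner A at B3LYP-D3(BJ)/def2-SVP, 7.3 eV.

That leaves the energies, and we fix our terms for them here: the level is PBE0-D3(BJ)/def2-TZVP//B3LYP-D3(BJ)/def2-SVP in the gas phase, the energies are given in electronic energy with zero-point energy and a barrier is counted from the separated molecules, unless something else is named. What does each partner pay to reach its saddle-point shape? The electronic distortion energy of partner B at B3LYP-D3(BJ)/def2-SVP in the gas phase, 34.5 kcal/mol, is larger than that of partner A, 29.8 kcal/mol. Opposite those costs we write an electronic interaction energy of -55.2 kcal/mol between the two distorted partners at the transition state at B3LYP-D3(BJ)/def2-SVP in the gas phase.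

Two continuum media deserve a line each. Going from the gas phase to the SMD (solvation model based on density) continuum model of toluene at B3LYP-D3(BJ)/def2-SVP, in electronic energy, raises the barrier, counted from the separated molecules, by 3.2 kcal/mol. Going from the gas phase to the SMD (solvation model based on density) continuum model of acetonitrile at B3LYP-D3(BJ)/def2-SVP, in electronic energy, raises the barrier, counted from the separated molecules, by 5.9 kcal/mol.

Between the two ends of the step stands a 0.0 kcal/mol reaction energy at PBE0-D3(BJ)/def2-TZVP//B3LYP-D3(BJ)/def2-SVP in the gas phase, in electronic energy with zero-point energy, between the separate, relaxed molecules of the two sides. How high is the climb itself? We go through the levels one at a time: on the geometries optimised at B3LYP-D3(BJ)/def2-SVP, the saddle point's and those of the minima on both sides, the barrier in electronic energy with zero-point energy above the separated molecules in the gas phase comes to 11.7 kcal/mol at B3LYP-D3(BJ)/def2-SVP, 9.1 kcal/mol at PBE0-D3(BJ)/def2-SVP, 14.1 kcal/mol at ωB97X-D/def2-SVP, 20.9 kcal/mol at ωB97X-D/def2-TZVP and 15.5 kcal/mol at PBE0-D3(BJ)/def2-TZVP. The blind forecast of 19.5 kcal/mol for the barrier in electronic energy with zero-point energy above the separated molecules at PBE0-D3(BJ)/def2-TZVP//B3LYP-D3(BJ)/def2-SVP in the gas phase proved 4.0 kcal/mol too high.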